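`O=[c:8]1[o:6][c:2](-c2ccc(-c3cc(F)cc(F)c3)o2)[n:3][s:4]1`

C2-O6 and S4-C8 are the two bonds to watch in `O=[c:8]1[o:6][c:2](-c2ccc(-c3cc(F)cc(F)c3)o2)[n:3][s:4]1>>O=[C:8]=[O:6].Fc1cc(F)cc(-c2ccc([C:2]#[N+:3][S-:4])o2)c1`: both break, and no new bond forms. The ring falls apart into two molecules. C8 leaves with O6 and its carbonyl oxygen as carbon dioxide. C2, N3 and S4 stay on the furan ring as a chain, drawn with a triple bond between C2 and N3 and with opposite formal charges on N3 and S4.

What has been changed? The second member is `CCCc1ccc(-[c:2]2[n:3][s:4][c:8](=O)[o:6]2)o1`. A propyl group stands where the first member has its 3,5-difluorophenyl group. Each group sits on the furan carbon across the ring oxygen from the carbon bonded to C2. It stands on no atom that loses a bond and on no neighbour of one, and the furan ring separates it from C2. Does a change at that distance touch the barrier? Does it shift the balance between the two breaking bonds? Does it alter where the step ends?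

How high is the barrier in each member? What follows is electronic energy at ωB97M-V/def2-TZVP on geometries from B3LYP-D3(BJ)/def2-SVP in the gas phase wherever nothing else is named, with each barrier counted from the reactant at its lowest located minimum. The 3,5-difluorophenyl member has a 43.9 kcal/mol barrier in electronic energy above the reactant at its lowest located minimum at ωB97M-V/def2-TZVP//B3LYP-D3(BJ)/def2-SVP in the gas phase for the 3,5-difluorophenyl member. The propyl member has a 42.9 kcal/mol barrier in electronic energy above the reactant at its lowest located minimum at ωB97M-V/def2-TZVP//B3LYP-D3(BJ)/def2-SVP in the gas phase for the propyl member. Set side by side, the barrier in electronic energy above the reactant at its lowest located minimum at ωB97M-V/def2-TZVP//B3LYP-D3(BJ)/def2-SVP in the gas phase of the propyl member lies 1.1 kcal/mol below that of the 3,5-difluorophenyl member.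

What do the two transition states look like? Bond orders are Wiberg bond orders in the IAO basis and charges are IAO charges, at B3LYP-D3(BJ)/def2-SVP. The furan ring is bonded to C2. The bond to ask about next is C2-O6, and then S4-C8. Which of the two has come further in each member? In the calculation, at the transition state of the 3,5-difluorophenyl member, S4-C8 is less advanced than C2-O6. C2-O6 is further along than S4-C8 at the transition state of the propyl member.

Where on the path do these saddle points stand? The transition state is late in both members. And the progress of the breaking bonds, the charges on the reacting atoms, the evenness of the change? Here the two members are about the same in the mean share of their change in bond order that the two breaking bonds have made, the charge on C2, the charge on S4, the charge on C8, the charge on O6 and the synchronicity, all at the transition state.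

Where does the step end? Once the two molecules have separated, the reaction energy in electronic energy between the separate, relaxed molecules of the two sides at ωB97M-V/def2-TZVP//B3LYP-D3(BJ)/def2-SVP in the gas phase for the 3,5-difluorophenyl member, 22.2 kcal/mol, and that for the propyl member, 21.8 kcal/mol, are about the same.

What do the energies from the geometry optimisation itself give for the two barriers? There, the barrier in electronic energy above the reactant at its lowest located minimum at B3LYP-D3(BJ)/def2-SVP in the gas phase for the 3,5-difluorophenyl member, 35.4 kcal/mol, and that for the propyl member, 35.1 kcal/mol, are about the same.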